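`Fc1ccccc1-c1ccccc1[C:4]1=[CH:9][C:7](=[O:10])[C:1](=[O:5])[O:8]1`

A: C4 of the five-membered ring carries a fluorinated biaryl group and is double-bonded to C9, which bears a hydrogen. C7 and C1 stand side by side with their carbonyl oxygens O10 and O5, and O8 links C1 to C4. The step as drawn: `Fc1ccccc1-c1ccccc1[C:4]1=[CH:9][C:7](=[O:10])[C:1](=[O:5])[O:8]1>>Fc1ccccc1-c1ccccc1[C:4]([CH:9]=[C:7]=[O:10])=[O:8].[C-:1]#[O+:5]`

B: Which bonds go?

A: O8-C1 breaks and C1-C7 breaks, so C1 leaves with O5 as carbon monoxide. Of the remaining atoms, O8-C4 rises to a double bond, C7-C9 rises to a double bond, and C9-C4 drops to a single bond.

The step drawn here, read from left to right, is a loss of carbon monoxide from a furan-2,3-dione to an alpha-oxoketene.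

B: What would one expect from the structures alone?

A: The forecaster reasoned that the two adjacent ring carbonyls were an unfavourable arrangement. Losing C1 should relieve that. It thought the biaryl group would stabilize both sides and change little. It expected that breaking a carbon-carbon and a carbon-oxygen sigma bond in the same step would cost a lot. The forecaster pictured both bonds lengthening in one concerted motion. It reasoned that the triple bond of the diatomic and the new ketene and ketone pi bonds would repay the cost only in part. It expected the electronic reaction energy to end uphill because those gains should fall short of two sigma bonds.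

B: How high is the saddle point?

A: Unless something else is named, an energy here is an electronic energy at ωB97M-V/def2-TZVP on geometries from B3LYP-D3(BJ)/def2-SVP in the gas phase, and a barrier is counted from the reactant at its lowest located minimum. The climb comes out as a barrier of 28.4 kcal/mol in electronic energy above the reactant at its lowest located minimum at ωB97M-V/def2-TZVP//B3LYP-D3(BJ)/def2-SVP in the gas phase. The blind forecast of 33.0 kcal/mol for the barrier in electronic energy above the reactant at its lowest located minimum at ωB97M-V/def2-TZVP//B3LYP-D3(BJ)/def2-SVP in the gas phase came out 4.6 kcal/mol too high.

B: Now add zero-point energy.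

A: The saddle point then has a barrier of 25.5 kcal/mol in electronic energy with zero-point energy above the reactant at its lowest located minimum at ωB97M-V/def2-TZVP//B3LYP-D3(BJ)/def2-SVP in the gas phase.

B: And enthalpy?

A: That kind of energy gives a barrier of 26.2 kcal/mol in enthalpy above the reactant at its lowest located minimum at ωB97M-V/def2-TZVP//B3LYP-D3(BJ)/def2-SVP in the gas phase.

B: Free energy?

A: The harmonic treatment yields a barrier of 24.6 kcal/mol in free energy (harmonic, 1 atm) above the reactant at its lowest located minimum at ωB97M-V/def2-TZVP//B3LYP-D3(BJ)/def2-SVP in the gas phase. Treating the low modes after Grimme yields a barrier of 24.8 kcal/mol in free energy (low modes after Grimme, 1 atm) above the reactant at its lowest located minimum at ωB97M-V/def2-TZVP//B3LYP-D3(BJ)/def2-SVP in the gas phase.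

B: What does changing the standard state involve?

A: A standard state is the reference concentration at which every species of a free energy is taken to stand, and for a dissolved species that is a fixed molarity. The harmonic figure on that footing is a barrier of 24.6 kcal/mol in free energy (harmonic, 1 M) above the reactant at its lowest located minimum at ωB97M-V/def2-TZVP//B3LYP-D3(BJ)/def2-SVP in the gas phase. The Grimme figure on that footing is a barrier of 24.8 kcal/mol in free energy (low modes after Grimme, 1 M) above the reactant at its lowest located minimum at ωB97M-V/def2-TZVP//B3LYP-D3(BJ)/def2-SVP in the gas phase.

B: Where does the step lead?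

A: The step has a reaction energy of 11.6 kcal/mol in electronic energy between the minima at the two ends of the path at ωB97M-V/def2-TZVP//B3LYP-D3(BJ)/def2-SVP in the gas phase. The path shows a reaction energy of 17.8 kcal/mol in electronic energy between the minima at the two ends of the path at B3LYP-D3(BJ)/def2-SVP in the gas phase. Full separation gives a reaction energy of 15.4 kcal/mol in electronic energy between the separate, relaxed molecules of the two sides at ωB97M-V/def2-TZVP//B3LYP-D3(BJ)/def2-SVP in the gas phase. The blind forecast of 10.0 kcal/mol for the reaction energy in electronic energy between the separate, relaxed molecules of the two sides at ωB97M-V/def2-TZVP//B3LYP-D3(BJ)/def2-SVP in the gas phase came out 5.4 kcal/mol too low.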